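I begin with the drawn reaction: `[nH]1c(C(=O)/[CH:9]=[CH:8]/c2ccco2)cc(c1)Cl.[CH:7]1=[CH:4]C[CH:3]=[CH:5]1>>[CH:7]1[C@H:4]2[C@H:9](C(c3cc(Cl)c[nH]3)=O)[C@@H:8](c3ccco3)[C@H:3](C2)[CH:5]=1`.

The forecaster thought of a single concerted step on seeing these structures. It reasoned that the cyclopentadiene would give four electrons and the C9-C8 double bond two. In kind, the step is a Diels-Alder reaction. The forecaster was shown the structures, the changing bonds, the method and the questions, and no number.

I read the drawing myself. C8 carries the furan ring. C9 carries the ketone. C3 and C4 are the two ends of the diene in the cyclopentadiene. C8-C3 forms. C9-C4 forms. C9-C8 falls to a single bond. C3-C5 drops to a single bond. C7-C4 becomes single. C5-C7 becomes a double bond. I commit to that reading.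

Now the forecaster's argument. The forecaster reasoned that the ketone would polarise the alkene. It expected C8 to be the more electrophilic end. Diene electron density should flow first into C8, so C8-C3 should be the shorter new bond at the transition state. The forecaster argued that the furan ring would lower the electrophilicity of C8. It reasoned that a pyramidal C8 would cost the furan ring its conjugation with the alkene, and that this would raise the barrier. The forecaster assumed that the furan ring could stabilise developing charge at C8, so C8-C3 should stay the shorter bond. The forecaster judged that the chloropyrrolyl group would leave the alkene only moderately activated. It reasoned that the lost conjugation and the substitution at C8 would add to the barrier of a simple activated alkene, and that attraction between the large partners would take some back. The forecaster guessed one barrier and one length for each new bond.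

I turn to the calculation. The energies and structures were produced by OrbMol v2, a neural network potential. The potential mimics ωB97M-V/def2-TZVPD. A small network taught on related steps at the potential's target DFT level corrected geometries and energies alike. Barriers count from the isolated molecules, in gas-phase electronic energy.

The height of the step comes now. The calculation delivers a barrier that comes to 11.0 kcal/mol. The blind guess of 13.0 kcal/mol for the barrier proved 2.0 kcal/mol too high. The barrier rests on a single starting conformer.

I look at the two sides of the step. The whole step carries a -27.8 kcal/mol reaction energy between the isolated, relaxed molecules of both sides. The product has a C8-C3 distance of 1.57 Å at the product end of the path and C9-C4 measuring 1.58 Å in the path's last minimum.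

Now the saddle point, bond by bond. GFN2-xTB supplied both the charges and the Wiberg bond orders. The old alkene unit shows a C9-C8 bond order of 1.41 in the transition structure. The cyclopentadiene part shows a C3-C5 bond order of 1.43, a C5-C7 bond order of 1.41 and a C7-C4 bond order of 1.48. The two new bonds show a C8-C3 bond order of 0.34 and a C9-C4 bond order of 0.28.

I take the distances one at a time. The computed structure shows C8-C3 of length 2.14 Å in the transition state. The guess of 2.13 Å for C8-C3 came out 0.01 Å too short. The same structure has a C9-C4 length of 2.27 Å at the transition state. The guess of 2.42 Å for C9-C4 proved 0.15 Å too long.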